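`C[CH2:10][C:8]1([N+:6](=[O:3])[O-:9])CCCCC1`

Two paths leave the same starting structure, `CC[C:8]1([N+:6](=[O:3])[O-:9])CCCC[CH2:11]1`: a six-membered ring in which one carbon, C8, bears both an ethyl group and a nitro group. On both paths C8-N6 breaks, and the nitro oxygen O9 takes a hydrogen from a carbon bonded to C8. The paths differ in which carbon gives up that hydrogen.

On path 2 it is the ring carbon C11, as drawn in `CC[C:8]1([N+:6](=[O:3])[O-:9])CCCC[CH2:11]1>>CC[C:8]1=[CH:11]CCCC1.[N:6](=[O:3])[OH:9]`. H11-C11 breaks, H11-O9 forms, and C11-C8 rises to a double bond inside the ring. The alkene is `CCC1=CCCCC1`.

On path 1 it is C10, the methylene carbon of the ethyl group, as drawn in `C[CH2:10][C:8]1([N+:6](=[O:3])[O-:9])CCCCC1>>C[CH:10]=[C:8]1CCCCC1.[N:6](=[O:3])[OH:9]`. H10-C10 breaks, H10-O9 forms, and C10-C8 rises to a double bond that lies outside the ring. The alkene is `CC=C1CCCCC1`. Both paths give the same second product, `O=NO`.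

Three bonds change on each path, all in the same step. How far has the hydrogen transfer come at each transition state, how high does each saddle point stand, and what tells the two saddle points apart?

The hydrogen transfer on path 2 comes first. The bond orders are of Wiberg's kind, in the IAO basis and the charges are IAO charges, at B3LYP-D3(BJ)/def2-SVP. On the hydrogen's way from C11 to O9, H11-C11 stands at 55% of its change in bond order at the transition state of path 2, and H11-O9 stands at 49% of its change in bond order. The charges along that transfer are 0.28 e on H11 and -0.30 e on C11.

Path 1 moves its hydrogen from C10 to the same oxygen. In the calculation, H10-C10 stands at 55% of its change in bond order at the transition state of path 1, and H10-O9 stands at 48% of its change in bond order. The hydrogen and the carbon giving it up carry 0.27 e on H10 and -0.28 e on C10.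

How high are the two saddle points above the shared starting structure? What follows is electronic energy at ωB97M-V/def2-TZVP on geometries from B3LYP-D3(BJ)/def2-SVP in the gas phase, with each barrier counted from the reactant at its lowest located minimum, wherever nothing else is named. Set side by side, going from path 2 to path 1 lowers the barrier in electronic energy above the reactant at its lowest located minimum at ωB97M-V/def2-TZVP//B3LYP-D3(BJ)/def2-SVP in the gas phase by 1.8 kcal/mol, from 47.1 kcal/mol to 45.3 kcal/mol. For this fork, path 1 is favoured over path 2, of the paths computed.

And the two alkenes with their shared second product? The reaction energy in electronic energy between the separate, relaxed molecules of the two sides at ωB97M-V/def2-TZVP//B3LYP-D3(BJ)/def2-SVP in the gas phase on path 2, 22.7 kcal/mol, and that on path 1, 23.3 kcal/mol, are about the same.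

Where along its path does each saddle point stand? The transition state is late in both paths.

Which of the three drawn bonds has come furthest on each path? For the ring alkene, at the transition state of path 2, C8-N6 is further along than H11-O9, and C8-N6 is further along than H11-C11 at the transition state of path 2. For the alkene outside the ring, at the transition state of path 1, H10-O9 is less advanced than C8-N6, and C8-N6 is further along than H10-C10 at the transition state of path 1.

Do the two paths differ at the departing nitro group and at the carbon it leaves? The calculation sets them side by side: the two paths are about the same in the share of its change in bond order that C8-N6 has made, the charge on C8, the charge on N6 and the charge on O9, all at the transition state.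

The same two saddle points have a second pair of barriers, on the energies of the geometry optimisation itself: the barrier in electronic energy above the reactant at its lowest located minimum at B3LYP-D3(BJ)/def2-SVP in the gas phase on path 1, 41.7 kcal/mol, is lower than that on path 2, 44.6 kcal/mol.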